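The reactant `C[C@@H:8]1[CH:3]=[C:2](C2CC2)[CH2:1][N:5]=[N:7]1` is a six-membered ring with two adjacent nitrogen atoms, N5 and N7, joined by a double bond. N7 is bonded to C8, which carries a methyl group and a hydrogen and is a stereocentre. N5 is bonded to C1, a methylene carbon with no other substituent. Between these two carbons lies the ring's carbon-carbon double bond, from C3 to C2: C3 bears a hydrogen and stands next to C8, whereas C2 bears a cyclopropyl group and stands next to C1. So the methyl group stands directly on a carbon bonded to nitrogen, while the cyclopropyl group stands on the alkene carbon next to the methylene.

The step as drawn is `C[C@@H:8]1[CH:3]=[C:2](C2CC2)[CH2:1][N:5]=[N:7]1>>C/[CH:8]=[CH:3]\[C:2](C1CC1)=[CH2:1].[N:5]#[N:7]`. As drawn, from left to right, this step is a retro-Diels-Alder loss of dinitrogen from a 3,6-dihydropyridazine to a diene.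

Reading the two sides against each other, C8-N7 and C1-N5 break, and the ring comes apart into two molecules. N5-N7 ends as the triple bond of dinitrogen. C8-C3 rises to a double bond, C2-C1 rises to a double bond, and C3-C2 drops to a single bond. The ring's carbon chain C1, C2, C3, C8 thus becomes the diene, with the methyl group still on C8 and the cyclopropyl group still on C2. The new C8-C3 double bond is drawn with the methyl group and C2 on the same side. None of the bonds of the cyclopropyl ring is among those that change.

For the bonds along the way, charges are IAO charges and bond orders are Wiberg bond orders in the IAO basis. Three questions are open. How high is the barrier of this step? Where along the path does the transition state lie? And do the two carbon-nitrogen bonds change together, or does one go ahead of the other?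

Energies are given in electronic energy at B3LYP-D3(BJ)/def2-SVP in the gas phase, unless something else is named, and a barrier is counted from the minimum at the reactant end of the path. On the climb, the two carbon-nitrogen bonds are the place to look. In the calculation, 26% into the stretch of the path in which the bonds change, the electronic energy at B3LYP-D3(BJ)/def2-SVP in the gas phase stands at 12.6 kcal/mol above the minimum at the reactant end of the path; C8-N7 is 1.77 Å long (bond order 0.66), C1-N5 is 1.82 Å long (0.65).

The next thing to locate is the saddle point of the path. The transition state lies at 33% of the stretch of the path in which the bonds change, and judged by how far the bond changes have come, the transition state is central. The calculation gives the step a barrier of 13.4 kcal/mol in electronic energy above the minimum at the reactant end of the path at B3LYP-D3(BJ)/def2-SVP in the gas phase. Beside it stands a barrier of 17.1 kcal/mol in electronic energy above the minimum at the reactant end of the path at ωB97M-V/def2-TZVP//B3LYP-D3(BJ)/def2-SVP in the gas phase.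

The question of sequence turns on the two carbon-nitrogen bonds, one at each nitrogen atom. Along the path C1-N5 and C8-N7 change together, and at the transition state, C1-N5 and C8-N7 are about equally far along. Where along the stretch does each of them reach its midpoint? C8-N7 is half changed at 38% of the stretch of the path in which the bonds change, and C1-N5 is half changed at 37% of that stretch. The path has a single stage.

Beyond the transition state, the same two bonds are again what there is to look at. Next, 48% into the stretch of the path in which the bonds change, the electronic energy at B3LYP-D3(BJ)/def2-SVP in the gas phase stands at 9.4 kcal/mol above the minimum at the reactant end of the path; C8-N7 is 2.00 Å long (bond order 0.35), C1-N5 is 2.03 Å long (0.35). The point at 48% of that stretch is not the path's end: its energy stands 39.9 kcal/mol above the minimum at the product end of the path. Overall the step has a -30.5 kcal/mol reaction energy in electronic energy between the minima at the two ends of the path at B3LYP-D3(BJ)/def2-SVP in the gas phase.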